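The starting molecule is an open chain: an amidine group sits on an alkene carbon that also carries a methyl group, and the other alkene carbon holds an amino group and an ethyl group. `[H]/N=C(N)/[C:7](C)=[C:3](\[NH2:5])[CH2:6]C>>[H]/N=C(\N)[C:7](C)([C-:3]=[NH2+:5])[CH2:6]C` In the product the ethyl group sits on the methyl-bearing carbon, and a formally negative carbon is drawn doubly bonded to a positively charged nitrogen. C6-C7 forms and C6-C3 breaks.

Reactant end of the path, transition state, product end: in that order, the Wiberg orders (IAO basis, at B3LYP-D3(BJ)/def2-SVP) of the bonds that change: C6-C7 0.00, 0.45, 0.95; C6-C3 1.01, 0.47, 0.02; C3-N5 1.30, 1.37, 1.72; C3-C7 1.53, 1.31, 0.97. The methylene carbon of the ethyl group is the atom common to C6-C7 and C6-C3, and with the two alkene carbons it makes the three-membered ring of the transition state. A synchronicity of 1 would mean that the bonds that form or break (C6-C7 and C6-C3) have all gone through the same share of their change in bond order at the transition state; it is 0.93, and the bonds that only change their order are not counted in it.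

Again reactant end, transition state, product end of the path: the labelled atoms' IAO charges, at B3LYP-D3(BJ)/def2-SVP, in e: N5 -0.46, -0.45, -0.33; C3 0.16, -0.15, -0.18; C6 -0.24, -0.18, -0.21; C7 -0.16, 0.02, 0.00. C3 is the alkene carbon that carries the amino group and gives up the ethyl group; in the product drawing it bears the formal negative charge, and in the calculation on the way to the transition state C3 has become more negative by 0.31 e: the largest such shift among the labelled atoms. C7 is its neighbour, the carbon with the methyl group and the amidine group, the one that receives the ethyl group; the largest shift toward positive charge among the labelled atoms on the way to the transition state is C7's: 0.18 e. Of the whole shift in charge on the labelled atoms the larger part lies before the transition state. Added up over the changing bonds that end at one atom, the Wiberg orders at the reactant end of the path, at the transition state and at the product end come to: C3 (C6-C3, C3-N5 and C3-C7): 3.84, 3.15, 2.71, at the transition state neither lowest nor highest by as much as 0.10; C7 (C6-C7 and C3-C7): 1.53, 1.76, 1.92, at the transition state neither lowest nor highest by as much as 0.10.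

For this walk of the ethyl group from one alkene carbon to the next, the calculation finds a barrier of 82.9 kcal/mol in electronic energy above the minimum at the reactant end of the path at ωB97M-V/def2-TZVP//B3LYP-D3(BJ)/def2-SVP in the gas phase.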